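`C[c:4]1[n:6][n:9](-c2cccc(Cl)c2)[c:3](=O)[o:8]1>>C[C:4]#[N+:6][N-:9]c1cccc(Cl)c1.O=[C:3]=[O:8]`

`C[Si](C)(C)C[n:9]1[n:6][c:4](C)[o:8][c:3]1=O>>C[Si](C)(C)C[N-:9][N+:6]#[C:4]C.O=[C:3]=[O:8]`

Read from left to right, both reactions drawn here are of one class: each is a loss of carbon dioxide from a 1,3,4-oxadiazol-2(3H)-one to a nitrile imine.

The single change between the two structures is the group on N9: a 3-chlorophenyl group, bonded through a ring carbon, in the 3-chlorophenyl member, and a (trimethylsilyl)methyl group, bonded through its methylene carbon, in the (trimethylsilyl)methyl member. Each reactant contains a five-membered ring of two nitrogens, two carbons and one oxygen. Around this ring, N9 is bonded to N6, N6 to C4, C4 to O8, O8 to C3, and C3 back to N9. C3 also carries a carbonyl oxygen, and C4 carries a methyl group. In both members, C4-O8 and N9-C3 break, and no bond forms between atoms that were previously unbonded. N9 is one end of the breaking bond N9-C3, so the changed group stands directly on a reacting atom. C3, O8 and the carbonyl oxygen leave as carbon dioxide, in which C3-O8 is drawn as a double bond. The other product is a nitrile imine, an open chain of C4, N6 and N9. It has a triple bond drawn between C4 and N6, a formal positive charge on N6 and a formal negative charge on N9, and it keeps the methyl group on C4 and the changed group on N9.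

Either member's barrier starts from the reactant at its lowest located minimum; the barriers are given at B3LYP-D3(BJ)/def2-SVP, in the gas phase, all of them; which barrier is the lower is said only for gaps over 1.0 kcal/mol; both kinds of energy are computed on one set of geometries, optimised at B3LYP-D3(BJ)/def2-SVP, with the harmonic frequencies from there; a free energy here means 298.15 K and an ideal gas at 1 atm for every molecule. In electronic energy, the 3-chlorophenyl member has a barrier of 53.8 kcal/mol and the (trimethylsilyl)methyl member one of 55.0 kcal/mol, a gap of 1.2 kcal/mol with the 3-chlorophenyl member as the lower. In free energy one finds a barrier of 48.1 kcal/mol for the 3-chlorophenyl member and of 50.6 kcal/mol for the (trimethylsilyl)methyl member, a gap of 2.5 kcal/mol with the 3-chlorophenyl member as the lower. From electronic energy to free energy the 3-chlorophenyl member's barrier moves by -5.7 kcal/mol and the (trimethylsilyl)methyl member's by -4.4 kcal/mol; taken as the (trimethylsilyl)methyl member's barrier less the 3-chlorophenyl member's, the gap is +1.2 kcal/mol in electronic energy and +2.5 kcal/mol in free energy, a move of 1.3 kcal/mol. Taking the counted pairs of the class together, 86 pairs of 41 reactions, the median size of a barrier's move is 5.6 kcal/mol, that of a gap's move 0.5 kcal/mol; 1.2 kcal/mol or less is the move of eight gaps in ten; among the 29 pairs with a called gap in electronic energy the order is the same in free energy for 28, the other way round for none and too close to call for 1; this pair is one of those counted. As for a further pair of this class, take the gap in electronic energy as the estimate of the gap in free energy, usually to within 1.2 kcal/mol; a barrier by itself moves by 5.6 kcal/mol in the median, at least twice as far as a gap (0.5 kcal/mol); these numbers leave aside how near the harmonic treatment comes to the truth. This pair's gap moves by 1.3 kcal/mol, beyond the allowance of 1.2 kcal/mol; and the order stands: the lower barrier is the 3-chlorophenyl member's in electronic energy and in free energy.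

How often such an estimate holds was counted on some computed cases of the class; for further cases it may hold less often.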